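Start with the bonds to be made and broken, here in the step as drawn: `C[C:1]#[N+:8][CH-:2][C:4](C(F)F)=[CH2:9]>>C[C:1]1=[N:8][CH:2]=[C:4](C(F)F)[CH2:9]1`. C1-C9 is the one new bond, and the drawing marks no bond that breaks. As drawn, from left to right, this step is a 1,5-electrocyclisation of a C-vinyl nitrile ylide.

The rest of the drawn change is a shuffle of multiple bonds. C1-N8 is triple on the left and double on the right. C4-C9 drops to a single bond, and C2-C4 rises to a double bond. C2-N8 is drawn single on both sides. What sits on these atoms? C1 carries a methyl group, C4 carries a difluoromethyl group, and C9 is a methylene end. On the left, N8 bears a formal plus charge and C2 a formal minus charge; the right side has no formal charges. The product is a five-membered ring holding one nitrogen.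

So two ends have to meet, C1 and C9. How far apart are they at the saddle point, and how much of the new bond exists there? How have the other bonds moved by then? Does charge pass between the two ends? How high is the climb, and where does the step end?

The optimised saddle point has a single imaginary frequency of 393i cm-1 and C1-C9 at 2.44 Å at the transition state. The finished ring has C1-C9 at 1.52 Å at the product end of the path. For what comes next, the charges are IAO charges and the bond orders are of Wiberg's kind, in the IAO basis, at B3LYP-D3(BJ)/def2-SVP. The new bond stands at C1-C9 with a bond order of 0.33 at the transition state, and C1-C9 has covered 25% of the way to its product bond order. The carbon chain shows C2-C4 with a bond order of 1.32 and C4-C9 with a bond order of 1.53. Around the nitrogen the calculation has C1-N8 with a bond order of 1.96 and C2-N8 with a bond order of 1.38. The saddle point is early, and along the path the bonds change in one stage.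

At one of the two ends the calculation places a charge of -0.01 e on C1 at the reactant end of the path and a charge of 0.07 e on C1 at the transition state. The methylene end has a charge of -0.31 e on C9 at the reactant end of the path and a charge of -0.34 e on C9 at the transition state.

That leaves the energy. Energies are given in electronic energy at ωB97M-V/def2-TZVP//B3LYP-D3(BJ)/def2-SVP in the gas phase, unless something else is named, and a barrier is counted from the reactant at its lowest located minimum. Ring closure has to pass a barrier in electronic energy above the reactant at its lowest located minimum at ωB97M-V/def2-TZVP//B3LYP-D3(BJ)/def2-SVP in the gas phase that comes to 10.2 kcal/mol. The step then closes with a reaction energy of -52.2 kcal/mol in electronic energy between the separate, relaxed molecules of the two sides at ωB97M-V/def2-TZVP//B3LYP-D3(BJ)/def2-SVP in the gas phase.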